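The forecaster thought first of a hydrogen moving between two neighbouring ring carbons. In `C[n:9]1c[cH:5][c:2](N)[cH:7]1` the atom H5 sits on C5, and C5 is bonded to C2, the carbon that bears the amino group. In `C[N:9]1C=[C-:5][C@H:2](N)[CH+:7]1` the same hydrogen sits on C2. The C5-H5 bond breaks and the C2-H5 bond forms, and the three atoms C2, C5 and H5 make up the small ring of the transition state.

What does the product look like as drawn? C2 now holds four single bonds. C5 carries a formal negative charge and C7 a formal positive charge, next to the methylated N9.

How costly should this be? The forecaster reasoned that the reactant ring shares the lone pair of the ring nitrogen over all five atoms. It reasoned that a tetrahedral carbon in the ring would end this sharing. The forecaster expected the product to lie high above the reactant, and it expected a high barrier to follow from that. The amino group and the methyl group were thought to help the charged centres somewhat, and the forecaster judged that this help could not offset the loss.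

Where should the transition state lie? The forecaster pictured the hydrogen bridging the two carbons, with both contacts stretched beyond an ordinary bond. It reasoned that a product so high in energy should pull the transition state toward the product side. The forming contact should then be the shorter of the two, in the forecaster's view.

What does the geometry of the calculation show? The hydrogen starts from a C5-H5 distance of 1.09 Å at the reactant end of the path. The saddle point has C2-H5 at 1.20 Å and C5-H5 at 1.49 Å at the transition state, and it carries a single imaginary frequency of 710i cm-1. When the shift is complete the calculation gives a C2-H5 distance of 1.12 Å at the product end of the path. As for the course of the path, the path runs in one stage.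

How far have the bonds changed at that point? A word on definitions is needed: the bond orders are of Wiberg's kind, in the IAO basis and the charges are IAO charges, at B3LYP-D3(BJ)/def2-SVP. The calculation gives C2-H5 with a bond order of 0.59 at the transition state and C5-H5 with a bond order of 0.26. Counted as progress, on average the two forming and breaking bonds stand at 72% of their change in bond order. The two ring bonds next to the migration also respond: the calculation finds C2-C7 with a bond order of 1.20 and N9-C7 with a bond order of 1.37.

Where does the charge go? On the carbon that gives up the hydrogen the calculation finds a charge of -0.25 e on C5 at the reactant end of the path and then a charge of -0.41 e on C5 at the transition state. The hydrogen itself carries a charge of 0.25 e on H5.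

How high is the climb? For the energies, the level is M06-2X/def2-TZVP//B3LYP-D3(BJ)/def2-SVP in the gas phase and the energies are given in electronic energy, unless something else is named; a barrier is counted from the minimum at the reactant end of the path. The calculation gives a barrier of 82.4 kcal/mol in electronic energy above the minimum at the reactant end of the path at M06-2X/def2-TZVP//B3LYP-D3(BJ)/def2-SVP in the gas phase. For the whole step it gives a reaction energy of 77.9 kcal/mol in electronic energy between the minima at the two ends of the path at M06-2X/def2-TZVP//B3LYP-D3(BJ)/def2-SVP in the gas phase.

Now the guesses, one by one. On the forming bond: the blind forecast of 1.30 Å for C2-H5 at the transition state came out 0.10 Å too long, which counts as a hit. On the breaking bond: the forecast of 1.42 Å for C5-H5 came out 0.07 Å too short, which counts as a hit. On the place of the saddle point along the path: the blind forecast that the transition state would be late holds: the transition state is late. On the energy: the blind forecast of 76.0 kcal/mol for the barrier in electronic energy above the minimum at the reactant end of the path at M06-2X/def2-TZVP//B3LYP-D3(BJ)/def2-SVP in the gas phase came out 6.4 kcal/mol too low.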